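How do the bonds change in `Cl[C:5]#[N+:4][O-:6].O=C1CCC[CH:7]=[C:9]1Cl>>O=C1CCC[C@@H:7]2[O:6][N:4]=[C:5](Cl)[C@:9]12Cl`, and how high is the barrier of this step?

Start with the ring of five atoms at the transition state, the ring in which every bond change takes place: C5, N4, O6, C7 and C9. Three of those atoms come from one partner and two from the other. The nitrile oxide `Cl[C:5]#[N+:4][O-:6]` brings the chain C5, N4, O6. As drawn, C5 carries a chlorine and a triple bond to N4, N4 bears a formal plus charge, and O6 bears a formal minus charge. The cyclohexenone `O=C1CCC[CH:7]=[C:9]1Cl` brings C7 and C9, joined by a double bond. C9 carries a chlorine and is bonded to the ketone carbon. C7 carries a hydrogen and is bonded to a methylene group. The carbon ring of this ketone has six atoms.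

Now read the product `O=C1CCC[C@@H:7]2[O:6][N:4]=[C:5](Cl)[C@:9]12Cl` against those two drawings. What is new in it? C5 is attached to C9, and O6 is attached to C7. So two bonds form, C5-C9 and O6-C7, and each end of the three-atom chain finds one end of the double bond. C5-N4 drops to a double bond. C9-C7 drops to a single bond. The formal charges on N4 and O6 are gone from the drawing, O6 stays attached to N4, and C5 keeps its chlorine. C9 keeps its chlorine as well, and its other neighbours are now C5, C7 and the ketone carbon. C7 has the hydrogen, O6, C9 and a methylene group around it. Both of these carbons are drawn as stereocentres. The ketone group and the three methylene groups carry no labels, and their bonds stay as they were.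

Each number in a solvent rests on single points at the gas-phase geometries, in electronic energy at B3LYP-D3(BJ)/def2-SVP, and is set against the gas phase; the barrier is counted from the complex of the two partners; up to 0.5 kcal/mol counts as about the same. For the step as drawn, the calculation finds a barrier of 12.5 kcal/mol in the gas phase. In kcal/mol, acetonitrile moves the barrier down 0.1 in the conductor-like model and down 0.5 in SMD, toluene 0.0 and 0.0: none by more than 0.5, so all four count as about the same as in the gas phase. By charge is meant the IAO charge. The labelled atoms are C5, N4 and O6 of the nitrile oxide and C7 and C9 of the cyclohexenone; at them C5-C9 and O6-C7 form, C5-N4 drops to a double bond and C9-C7 drops to a single bond. At the transition state the labelled atoms bear 0.24 e less charge, signs aside, than at the reactant end of the path. Of every 100 of the 7,221 steps computed alike whose labelled atoms bear over 0.10 e less charge, signs aside, at the transition state, acetonitrile in the conductor-like model lowers the barrier in 31, leaves it about the same in 37 and raises it in 32: this step is one of the 37 with about the same barrier; in SMD acetonitrile leaves this step's barrier about the same.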